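Here is the step, and the first thing I check is what hangs on the reacting atoms: `[CH:7]#[N+:3][NH-:9].C1COC([C:5]#[N:1])O1>>C1COC([c:5]2[nH:9][n:3][cH:7][n:1]2)O1`. As drawn, from left to right, this step is a 1,3-dipolar cycloaddition of a nitrile imine to a nitrile. The nitrile imine `[CH:7]#[N+:3][NH-:9]` is a chain of three heavy atoms, C7, N3 and N9. C7 carries one hydrogen and a triple bond to N3, N3 carries the formal plus charge, and N9 carries one hydrogen and the formal minus charge. The nitrile `[N:1]#[C:5]C1OCCO1` has its cyano group, C5 triple-bonded to N1, on a ring carbon. That ring has five members, three carbons and two oxygens. The carbon holding the cyano group stands between the two oxygens and carries one hydrogen. The product `[cH:7]1[n:3][nH:9][c:5](C2OCCO2)[n:1]1` is a triazole with the same oxygen ring on C5. Its new ring has five members: C5, N9, N3, C7 and N1, which makes three nitrogens and two carbons. On the product side, C7-N1 and N9-C5 are new bonds. Both triple bonds of the left side are gone, and C7-N3 and N1-C5 stand as ring bonds of the triazole. The formal charges on N3 and N9 are gone as well. N9 is the ring nitrogen that bears hydrogen, and it stands next to C5, the carbon carrying the oxygen ring. One set of geometries, optimised at B3LYP-D3(BJ)/def2-SVP, serves both levels; each reaction energy is taken between the separate, relaxed molecules of the two sides; all energies are electronic energies in the gas phase. This step's reaction energy reads -85.9 kcal/mol at B3LYP-D3(BJ)/def2-SVP and -77.6 kcal/mol at B3LYP-D3(BJ)/def2-TZVP: a shift of +8.3 kcal/mol. Within the class, over 63 counted steps, the shift has its median at +9.2 kcal/mol; +8.1 kcal/mol to +10.5 kcal/mol holds eight of ten; this step, one of those counted, lies inside that span. For a further step of this class, the class's rule gives that step's reaction energy at B3LYP-D3(BJ)/def2-TZVP as the one at B3LYP-D3(BJ)/def2-SVP plus 9.2 kcal/mol, with a margin of 1.3 kcal/mol, that span's farthest reach from its median; such a margin covers the move from one level to the other and says nothing of the error left at the second. On this step: -85.9 kcal/mol plus 9.2 kcal/mol gives -76.7 kcal/mol; the calculation at B3LYP-D3(BJ)/def2-TZVP has -77.6 kcal/mol; the two values lie 0.9 kcal/mol apart, inside the margin.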